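Reacting atoms and their neighbours, straight off the drawing: `C[c:4]1c(=O)o[cH:7][cH:9][cH:1]1.FC(F)(F)[C:3]#[CH:2]>>C[C@:4]12C(=O)O[C@H:7]([CH:9]=[CH:1]1)[C:3](C(F)(F)F)=[CH:2]2`. As drawn, from left to right, this step is a Diels-Alder reaction of a 2-pyrone with an alkyne. In the pyrone `C[c:4]1[cH:1][cH:9][cH:7]oc1=O`, the six-membered ring holds one oxygen. C4 carries a methyl group and is bonded to the carbonyl carbon, while C7 carries a hydrogen and is bonded to the ring oxygen. In the alkyne `[CH:2]#[C:3]C(F)(F)F`, C3 carries the trifluoromethyl group and C2 carries a hydrogen. Two bonds form: C4-C2 joins the methyl-bearing ring carbon to the hydrogen-bearing alkyne carbon, and C7-C3 joins the carbon beside the ring oxygen to the alkyne carbon with the trifluoromethyl group. C4-C1 drops to a single bond, C9-C7 drops to a single bond, and C1-C9 rises to a double bond. C2-C3 is a triple bond in the alkyne and a double bond in the product `C[C@@:4]12[CH:1]=[CH:9][C@@H:7](OC1=O)[C:3](C(F)(F)F)=[CH:2]2`. That product is bicyclic, with C4 and C7 as bridgeheads joined by three bridges: C1 and C9, C2 and C3, and the carbonyl carbon with the ring oxygen. The barriers told here are electronic energies, all at B3LYP-D3(BJ)/def2-SVP; the structures are the gas-phase ones throughout, and a solvent model is laid on them in single-point calculations; the zero of every barrier is the separated molecules. This step's barrier stands at 14.4 kcal/mol in the gas phase and at 15.1 kcal/mol in a conductor-like polarizable continuum model of acetonitrile: a change of +0.7 kcal/mol. Looking at all 389 counted steps of this class, the median of the shifts is +1.3 kcal/mol, and +0.4 kcal/mol to +2.2 kcal/mol is the span of eight in ten; this step, itself counted, lies within that span. Should a further step of the class come up, its barrier in the gas phase plus 1.3 kcal/mol stands for the one in the conductor-like model of acetonitrile, in most cases within 0.9 kcal/mol (so far does the span reach from its median); the margin is as wide as the shift scatters in the class and says nothing of a model's accuracy; the margin of this class is larger than half of its median shift (0.9 kcal/mol against 1.3 kcal/mol): in eight of ten counted steps the barrier shifts the same way, by +0.4 kcal/mol at one end and +2.2 kcal/mol at the other. With this step's own numbers the rule reads 14.4 kcal/mol plus 1.3 kcal/mol, or 15.7 kcal/mol; in the conductor-like model of acetonitrile the calculation finds 15.1 kcal/mol; the two lie 0.6 kcal/mol apart, inside the margin; without the 1.3 kcal/mol of the rule the gap is 0.7 kcal/mol.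

How often such an estimate holds was counted on some computed cases of the class; for further cases it may hold less often.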